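`Oc1ccc([CH2:6][CH2:8][C:3](=[O:4])[N:5]2[C@H:2]([C:10]([NH:7]O)=[O:11])[CH2:1]C[CH2:9]2)cc1O`

The pyrrolidine ring stays whole on both sides of this step. The aromatic ring with its hydroxyl groups stays at the end of the chain, and the hydroxamic acid stays on C2. I draw it once. `Oc1ccc([CH2:6][CH2:8][C:3](=[O:4])[N:5]2[C@H:2]([C:10]([NH:7]O)=[O:11])[CH2:1]C[CH2:9]2)cc1O` The moving part is C3-N5, the link between the carbonyl carbon and the ring nitrogen. No bond forms or breaks: this is a rotation around the bond from carbon to nitrogen in a tertiary amide. On one end of the axis I see O4 and C8, both on C3. On the other I see C9 and C2, both on N5. C2 carries C10, and C9 carries only hydrogens. The neural network potential OrbMol v2 provided structures and energies.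

The forecaster saw a tertiary amide link on a pyrrolidine ring and thought its partial double bond set the barrier. At the start O4 faced C9, which put C8 beside the crowded C2 in the cis-like form of a proline amide, and at the end O4 faced C2 in the usual trans-like form. The forecaster judged the end form lower, as strain between C8 and the substituted C2 eased and H7 could reach O4 through a compact hydrogen-bonded ring, though other contacts in the start form offset part of that gain. The barrier, the forecaster reasoned, meant turning the carbonyl out of conjugation with the nitrogen lone pair, a sizeable cost for such amides in the gas phase. Starting from the higher form trimmed the climb, and at the saddle N5 could pyramidalise and accept a hydrogen bond from H7, which helped further. The forecaster also pictured C3-N5 losing its double-bond character and stretching toward a single bond from an acyl carbon to an amine nitrogen.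

I turn to the calculation. Numbers mean gas-phase electronic energy, measured from the starting minimum, if nothing else is said. I read a climb of 19.1 kcal/mol in electronic energy to the saddle point and a barrier of 17.8 kcal/mol in free energy at 298 K, Grimme's treatment of low modes. The path started from a single initial conformer. Counted from the start, the final form is 2.4 kcal/mol lower in electronic energy. The free energy of the step at 298 K comes to -1.7 kcal/mol. I also note a return barrier of 21.5 kcal/mol in electronic energy. Only one of the two ways over the top was calculated.

Now I walk around the axis. C9 and C2 trade places: C9 is on the side of O4 in the form it leaves, C2 in the form it reaches. The torsion O4-C3-N5-C9 passes from about -5° in the form it leaves to 57° in the transition state and to about 175° in the form it reaches. The torsion O4-C3-N5-C2 reads -65° at the saddle, against about -165° in the form it leaves and about 10° in the form it reaches. At the saddle point C9 and C2 straddle the carbonyl plane and lean toward O4. I check the axis itself and the atom at its end. In the form it leaves C3-N5 is 1.36 Å, at the transition state 1.45 Å, in the form it reaches 1.35 Å. The total of the bond angles around N5 reads about 335° in the transition structure, against 358° in the form it leaves and 358° in the form it reaches.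

Then I follow H7, which sits on the nitrogen bonded to C10, beside a hydroxyl group. The distance H7···N5 is 2.3 Å in the transition state, against 2.5 Å in the form it leaves and 2.9 Å in the form it reaches. At the transition state the contact H7···O4 stands at 4.3 Å; it is 3.7 Å in the form it leaves and 2.0 Å in the form it reaches.

The side arms come along too. The group joined through C10-C2 turns as well. The dihedral angle O11-C10-C2-C1 moves from about -65° through -72° at the saddle point to about 15°. C3-C8 turns as well on the way. At the saddle point the dihedral angle N5-C3-C8-C6 comes to 170°; it is about 130° in the form it leaves and about 105° in the form it reaches.

The potential approximates ωB97M-V in def2-TZVPD. Now I set the forecast beside the numbers. The forecast of 15.5 kcal/mol for the barrier in electronic energy turned out 3.6 kcal/mol too low. The guess for the end minus the start in electronic energy, -3.0 kcal/mol, lay 0.6 kcal/mol too low. For the axis at the saddle point the guess, 1.45 Å, equals what was computed.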